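`C/[CH:5]=[S+:7]/[O-:2].C=CC(=O)[CH:8]=[CH2:3]`

Five atoms make up the ring in which the bonds change: C5, S7, O2, C3 and C8. Three of them come from one molecule and two from the other, and the reaction as drawn shows which: `C/[CH:5]=[S+:7]/[O-:2].C=CC(=O)[CH:8]=[CH2:3]>>C=CC(=O)[C@@H:8]1[C@H:5](C)[S:7][O:2][CH2:3]1`. As drawn, from left to right, this step is a 1,3-dipolar cycloaddition of a sulfine (a thiocarbonyl oxide) to an alkene.

As a synthetic chemist, I start with what is in the flask. On the left stands the sulfine, `C/[CH:5]=[S+:7]/[O-:2]`. C5 carries a methyl group and one hydrogen and is double-bonded to S7. S7 carries the formal positive charge, and O2, bonded to that sulfur, carries the formal negative one. The partner, `C=CC(=O)[CH:8]=[CH2:3]`, is a ketone with two vinyl groups on the carbonyl carbon. Only one of these vinyl groups reacts. C8 is its carbon next to the carbonyl, C3 is its methylene end, and the other vinyl group stays as drawn.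

Now read across the arrow. Two bonds form, C5-C8 and O2-C3. C5-S7 drops to a single bond, and so does C8-C3. The carbon of the sulfine therefore ends up on the vinyl carbon next to the carbonyl, and its oxygen ends up on the methylene end. The formal charges are gone on the right. The product has a five-membered ring with sulfur and oxygen side by side: `C=CC(=O)[C@H:8]1[CH2:3][O:2][S:7][C@H:5]1C`. C5 bears the methyl group, C8 bears the vinyl ketone chain, and both are drawn as stereocentres. The transition state in the calculation is endo, with the ketone's carbonyl group s-cis to the reacting C8-C3 double bond.

That leaves three things open for anyone planning this step. Where on the path does the transition state lie? How high does it stand? How many stages does the path have?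

The level is B3LYP-D3(BJ)/def2-SVP in the gas phase and the energies are given in electronic energy, unless something else is named; a barrier is counted from the complex of the two partners. The charges are IAO charges and the bond orders are of Wiberg's kind, in the IAO basis.

The two distances to watch on the way up are C5-C8 and O2-C3. At 26% of the stretch of the path in which the bonds change the electronic energy at B3LYP-D3(BJ)/def2-SVP in the gas phase is 7.6 kcal/mol above the complex of the two partners, with C5-C8 at 2.63 Å (bond order 0.12), O2-C3 at 2.13 Å (0.25).

Next comes the top of the climb. The transition state lies at 44% of the stretch of the path in which the bonds change. Judged by how far the bond changes have come, the transition state is early. The transition state stands at a barrier of 10.3 kcal/mol in electronic energy above the complex of the two partners at B3LYP-D3(BJ)/def2-SVP in the gas phase. Beside it stands a barrier of 17.9 kcal/mol in electronic energy above the complex of the two partners at ωB97M-V/def2-TZVP//B3LYP-D3(BJ)/def2-SVP in the gas phase.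

And the number of stages? The path has a single stage.

Now look at the same two distances again, this time on the product side of the transition state, where the new ring is taking shape. At 98% of the stretch of the path in which the bonds change the electronic energy at B3LYP-D3(BJ)/def2-SVP in the gas phase is 21.8 kcal/mol below the complex of the two partners, with C5-C8 at 1.74 Å (bond order 0.88), O2-C3 at 1.44 Å (0.95). At 98% of that stretch the path is not yet at its end: the energy there lies 11.6 kcal/mol above the minimum at the product end of the path. The step has a reaction energy of -33.4 kcal/mol in electronic energy between the minima at the two ends of the path at B3LYP-D3(BJ)/def2-SVP in the gas phase. The def2-SVP basis is too small for the bonds of oxidised sulfur. This step's reaction energy is better taken from ωB97M-V/def2-TZVP, which on the same geometries gives -28.7 kcal/mol.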